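How high is the barrier in `O=C1C(Nc2ccc(F)cc2)=CC(=O)c2sc(C[OH:5])cc21.CN(C)c1cc[n+:3]([C:1](C)=O)cc1.CC(=O)[O-:2]>>C[C:1](=O)[O:5]Cc1cc2c(s1)C(=O)C=C(Nc1ccc(F)cc1)C2=O.CC(=O)[OH:2].CN(C)c1cc[n:3]cc1`, and how far have the four changing bonds come at the transition state?

From the structures alone, the forecaster thought that the main cost would be removing the proton from a weakly acidic alcohol.

What happens here is an acyl transfer from an acyl pyridinium ion to an alcohol, with a carboxylate taking the proton.

Look at the drawing with me. O5 carries H5 and sits on a methylene group of the sulfur-bearing ring. C1 is the acetyl carbon, bonded to N3 of the pyridinium ring, and O2 is an oxygen of the acetate. Two bonds form, O5-C1 and H5-O2, and two break, C1-N3 and O5-H5.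

Acetate should manage the proton removal only with O5 bonding to the highly electrophilic C1 in the same event. The forecaster reasoned that the dimethylamino group would temper the electrophile somewhat, but the cationic carbonyl should stay very reactive. In the gas phase the reactants should lie as a tight cluster with the acetate held between the cationic ring and the hydroxyl group. The forecaster argued that this ion pairing would be present at the start, so the barrier should be no separation of charges. The forecaster judged the cluster to be well organised for reaction.

Now picture the transition state as the forecaster did. The forecaster pictured O5 partly bonded to C1, with a tetrahedral-like carbon. The forecaster reasoned that a developing alkoxide would need the carbonyl to capture it, so O5-C1 should be clearly longer than a finished bond. The forecaster expected the proton near the middle of its transfer and slightly past it, because acetate should be the stronger base with O5 only partly bonded to C1.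

Now for the calculation. Both energies and geometries stem from a neural network potential, OrbMol v2. The potential was fitted to ωB97M-V with def2-TZVPD. The electronic energies were corrected by a small network trained on similar steps at the potential's target DFT level. Throughout, numbers mean gas-phase electronic energy, measured from the path's first minimum; in that minimum the molecules lie together as a single complex.

The step as a whole comes with a -17.7 kcal/mol reaction energy from start to end of the path, with the products together as one complex. For the saddle point itself, the calculation gives a 3.6 kcal/mol barrier. The blind forecast of 9.0 kcal/mol for the barrier lay 5.4 kcal/mol too high. The barrier counts from one conformer and arrangement of the partners, and a lower one is not ruled out.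

Next we can go through the bonds one at a time. For these, Wiberg bond orders stem from GFN2-xTB.

On the leaving side, the optimised structures have C1-N3 measuring 1.48 Å at the start of the path and C1-N3 at 1.51 Å at the saddle point. That bond carries a C1-N3 bond order of 0.85.

At the acetate oxygen, the computed geometries show an H5-O2 separation of 1.19 Å at the saddle and H5-O2 at 0.98 Å in the path's last minimum. This contact carries an H5-O2 bond order of 0.46 at the transition state.

Now the new bond to the acetyl carbon, which carries an O5-C1 bond order of 0.25. Its geometry in the calculation is O5-C1 at 2.07 Å at the saddle, beside O5-C1 measuring 1.37 Å at the product end of the path. The blind forecast of 1.75 Å for O5-C1 in the transition structure proved 0.32 Å too short.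

That leaves the alcohol's own bond to its proton, with an O5-H5 bond order of 0.38. The structures place this bond with O5-H5 at 1.01 Å in the path's first minimum and O5-H5 at 1.22 Å at the saddle. The forecast of 1.25 Å for O5-H5 ended up 0.03 Å too long. The electronic energies hold no zero-point energy, while a hydrogen moves in this step. The path ends with the pyridine off the carbon, and a shallow adduct in between cannot be ruled out at the reference level.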